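Take the groups at the reacting atoms, as you see them drawn in this reaction: `C/[N+:5]([CH2-:7])=[CH:4]\c1ccccc1.FC(F)(F)[C:6]#[CH:8]>>C[N:5]1[CH2:7][C:6](C(F)(F)F)=[CH:8][C@H:4]1c1ccccc1`. As drawn, from left to right, this step is a 1,3-dipolar cycloaddition of an azomethine ylide to an alkyne.

What sits on the ylide, `[CH2-:7]/[N+:5](C)=[CH:4]/c1ccccc1`? Its reacting stretch runs C4, N5, C7. C4 carries a phenyl ring and one hydrogen, and it is drawn with a double bond to N5. N5 carries a methyl group and the formal positive charge. C7 is a methylene end, with two hydrogens and the formal negative charge. The two carbon ends of this molecule therefore carry different groups: a phenyl ring on C4, hydrogens alone on C7.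

And the alkyne, `[CH:8]#[C:6]C(F)(F)F`? Its two reacting atoms are joined by the triple bond C8-C6. C6 carries the trifluoromethyl group, and C8 carries one hydrogen. Here too the two ends carry different groups.

Which atoms meet? Read the labels: C4-C8 forms, and C7-C6 forms. The phenyl-bearing carbon of the ylide is thus joined to the hydrogen-bearing carbon of the alkyne, and the methylene end is joined to the carbon with the trifluoromethyl group. Two bonds form, and nothing is lost from either molecule. C4-N5 drops to a single bond. C8-C6 is drawn as a triple bond in the alkyne and as a double bond in the product.

In the calculation, the reacting atoms at the saddle point form a ring of five atoms.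

What is new in the product? It has a five-membered ring containing N5, and C4 is now a stereocentre bearing the phenyl ring, with the configuration as drawn.

Geometries from B3LYP-D3(BJ)/def2-SVP; on them electronic energies in the gas phase, barriers from the complex of the two partners. Counted from the separated molecules this step's barrier at B3LYP-D3(BJ)/def2-SVP is negative, -9.1 kcal/mol: the two first bind to a complex 9.4 kcal/mol below them, and the saddle point still lies below where they started; so the barriers here count from that complex. The depth of the complex is no sharp number here: in a double-zeta basis close partners borrow each other's basis functions, and that lowers both the complex and the transition state by a few kcal/mol against the separated molecules. Between B3LYP-D3(BJ)/def2-SVP and ωB97M-V/def2-TZVP this step's barrier moves by -0.2 kcal/mol: from 0.3 kcal/mol to 0.1 kcal/mol. Over 137 steps of the class, computed alike, that change has a median of +1.1 kcal/mol; its middle eight tenths run from 0.0 kcal/mol to +1.7 kcal/mol: this step lies under the lower end of that span. In eight of ten or more of these steps the class's median, added to the barrier at B3LYP-D3(BJ)/def2-SVP, gave the barrier at ωB97M-V/def2-TZVP to within 1.1 kcal/mol: on a next step of the class computed alike allow for that much. On this step itself 0.3 kcal/mol with the median added gives 1.4 kcal/mol, 1.3 kcal/mol from the 0.1 kcal/mol at ωB97M-V/def2-TZVP: outside that allowance; taken as it is, the barrier at B3LYP-D3(BJ)/def2-SVP misses that at ωB97M-V/def2-TZVP by 0.2 kcal/mol; this step is one of the 137 steps counted.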